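The bonds to be made and broken can be read off the labels of the drawn step: `C/[CH:9]=[CH:2]/[CH:6]=O>>C[CH2:9][CH:2]=[C:6]=O`. The bonds that change in this step: a carbon-hydrogen bond forms, a carbon-hydrogen bond breaks, a carbon-carbon single bond becomes a double bond and a carbon-carbon double bond becomes a single bond; the members of its class, steps that start from one molecule, drawn from a public data set and recomputed here, share this pattern. The sorting looks at the changing bonds and at which of them share an atom, at nothing beyond in the molecule; the members hold up to 8 non-hydrogen atoms. C9-H6 has to be made and C6-H6 has to be broken, and the two carbon-carbon bonds along the chain change their order. The reactant `C/[CH:9]=[CH:2]/[CH:6]=O` is an unsaturated aldehyde whose carbon-carbon double bond is drawn trans. C6 is the aldehyde carbon: it bears a double bond to oxygen, the hydrogen H6 and a single bond to C2. C2 carries one hydrogen and a double bond to C9. C9 carries one hydrogen and the methyl group. H6 passes from C6 across to C9, and C2 stands between these two carbons. At the saddle point, H6, C6, C2 and C9 form a ring of four atoms. C2-C9 drops to a single bond and C6-C2 rises to a double bond. The product `C[CH2:9][CH:2]=[C:6]=O` is a ketene: C6 now bears no hydrogen and has double bonds to both oxygen and C2, while C9 has become a methylene carbon with the former H6 as its second hydrogen. The geometries come from B3LYP-D3(BJ)/def2-SVP; the barriers, electronic energies in the gas phase, count from the minimum at the reactant end of the path. This step's barrier is 70.0 kcal/mol at B3LYP-D3(BJ)/def2-SVP and 72.5 kcal/mol at ωB97M-V/def2-TZVP: it moves by +2.5 kcal/mol. That move has a median of +2.6 kcal/mol in its class (194 steps computed alike) and runs from +1.6 kcal/mol to +4.5 kcal/mol in eight of ten: this step lies inside that span. The barrier at ωB97M-V/def2-TZVP of a next step computed alike is estimated by its barrier at B3LYP-D3(BJ)/def2-SVP with the class's median added, give or take 1.9 kcal/mol: in the class itself that held for eight of ten or more of the steps. This step's own two misses: 2.5 kcal/mol with nothing added, 0.1 kcal/mol with the median added (72.6 kcal/mol against 72.5 kcal/mol); the second is within the allowance. This step is one of the 194 steps counted.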